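Start with what is drawn. The reactant `[H]/[N:3]=[CH:9]/[CH:6](CC)[NH2:7]` carries an imine at one end: C9 is doubly bonded to N3 and has one hydrogen of its own. Next to it sits C6, which bears an ethyl group, the hydrogen H6 and the amino nitrogen N7, and N7 in turn bears H7. The product `[H]/[N:7]=[C:6](\CC)[CH2:9][NH2:3]` has the two functions swapped. C6 is now the imine carbon, still with its ethyl group, and C9 has become a methylene carbon carrying the amine N3.

To get from one drawing to the other, two hydrogens have to move. C6-H6 breaks and C9-H6 forms, which carries H6 across to the neighbouring carbon. N7-H7 breaks and N3-H7 forms, which carries H7 from one nitrogen to the other. C6-N7 rises to a double bond and C9-N3 drops to a single bond. The reacting atoms form a ring of six atoms at the transition state, and there is no second molecule to help.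

What would one expect from the structures alone? The forecaster reasoned that the two transfers are different in kind. It thought the move of H7 between the two nitrogens would be the easy part, with the lone pair on N3 expected to pick it up. The forecaster argued that the shift of H6 should pay only once N3 has taken up H7 and N7 has given it away. It therefore expected N3-H7 to change before C9-H6, and it expected the path to run in two stages over one transition state. The forecaster judged that both ends are neutral imines of like stability, so it expected a central transition state. The forecaster assumed that two hydrogens in flight in one cyclic arrangement would be costly, and its guessed barrier was set accordingly.

Now to the calculation, with two conventions up front. For the energies, what follows is electronic energy at B3LYP-D3(BJ)/def2-SVP in the gas phase wherever nothing else is named, with each barrier counted from the minimum at the reactant end of the path. For the bonding, the charges are IAO charges and the bond orders are of Wiberg's kind, in the IAO basis.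

Look at the four bonds to hydrogen near the reactant end of the path: 3% into the stretch of the path in which the bonds change, the electronic energy at B3LYP-D3(BJ)/def2-SVP in the gas phase stands at 13.2 kcal/mol above the minimum at the reactant end of the path; C9-H6 is 1.97 Å long (bond order 0.02), N3-H7 is 1.73 Å long (0.10), C6-H6 is 1.13 Å long (0.86), N7-H7 is 1.03 Å long (0.81).

From there the thing to watch is each hydrogen's distance to its old partner and to its new one. The two nitrogen bonds come up for inspection as a pair: N7-H7 is half changed at 27% of the stretch of the path in which the bonds change, and N3-H7 is half changed at 28% of that stretch. For the new bond at carbon, C9-H6 is half changed at 69% of that stretch.

Now the sequence. The blind forecast that N3-H7 would change before C9-H6 along the path holds: along the path C9-H6 lags behind N3-H7. On the number of stages, the forecast that the path would run in two stages does not hold: along the path the bonds change in one stage.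

Where is the top of the hill? The transition state lies at 52% of the stretch of the path in which the bonds change. The blind forecast that the transition state would be central holds: judged by how far the bond changes have come, the transition state is central.

How high is it? The path's own summit amounts to a barrier of 48.9 kcal/mol in electronic energy above the minimum at the reactant end of the path at B3LYP-D3(BJ)/def2-SVP in the gas phase. On the same geometries the second method returns a barrier of 51.9 kcal/mol in electronic energy above the minimum at the reactant end of the path at ωB97M-V/def2-TZVP//B3LYP-D3(BJ)/def2-SVP in the gas phase. As for the height, the blind forecast of 52.0 kcal/mol for the barrier in electronic energy above the minimum at the reactant end of the path at B3LYP-D3(BJ)/def2-SVP in the gas phase was 3.1 kcal/mol too high.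

What remains is the far side, where H6 and H7 can be checked against their new partners C9 and N3: 96% into the stretch of the path in which the bonds change, the electronic energy at B3LYP-D3(BJ)/def2-SVP in the gas phase stands at 16.3 kcal/mol above the minimum at the reactant end of the path; C9-H6 is 1.17 Å long (bond order 0.81), N3-H7 is 1.02 Å long (0.85), C6-H6 is 1.75 Å long (0.06), N7-H7 is 1.93 Å long (0.06).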